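Bonds to make and break in `COC(C)=[C:1]=[O:2].C[C:6](F)=[C:8]=O>>CO/C(C)=[C:1]1/[O:2][C:8](=O)[C@@:6]1(C)F`: C6-C1 and C8-O2 form, C6-C8 drops to a single bond, C1-O2 drops to a single bond, and no bond breaks outright. The step drawn here, read from left to right, is a [2+2] cycloaddition of two ketenes to a 4-alkylidene beta-lactone (the diketene type).

Now the two molecules, as drawn. The one carrying C1 is `COC(C)=[C:1]=[O:2]`, a ketene. C1 is its central carbon, doubly bonded to O2 on one side and, on the other, to an unlabelled carbon bearing a methoxy group and a methyl group. That unlabelled carbon is no reacting atom, and its double bond to C1 stands on both sides of the arrow. The partner is `C[C:6](F)=[C:8]=O`, a ketene too. Its labelled end carbon, C6, bears a fluorine and a methyl group. C8 is its central carbon, and C8 keeps its double bond to an unlabelled oxygen, which takes no part in the bond changes.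

Worth keeping straight: the ketene with the methoxy group reacts through its carbon-oxygen double bond, and the ketene with the fluorine reacts through its carbon-carbon double bond. All atoms of both ketenes end up in the product, nothing leaves, and no atom carries a formal charge on either side.

C6 joins C1 and C8 joins O2, so a four-membered ring closes in `CO/C(C)=[C:1]1/[O:2][C:8](=O)[C@@:6]1(C)F`, made of C1, O2, C8 and C6. O2 is now the ring oxygen, C1 bears the exocyclic double bond, C8 is a ring carbonyl carbon, and C6 is a drawn stereocentre bearing fluorine and methyl.

Gas phase, electronic energies, barriers from the separated molecules; the geometries come from B3LYP-D3(BJ)/def2-SVP. The barrier of this step: 10.8 kcal/mol at M06-2X/def2-TZVP; 10.1 kcal/mol at ωB97M-V/def2-TZVP; the move, -0.7 kcal/mol. In its class, 266 steps computed alike, the same change comes to -0.9 kcal/mol in the median and to between -1.8 kcal/mol and -0.3 kcal/mol in eight of ten: this step lies inside that span. A next step of this class computed alike: its barrier at M06-2X/def2-TZVP plus the class's median, give or take 0.9 kcal/mol, is what to expect at ωB97M-V/def2-TZVP: it held in eight of ten or more of these steps. For this step the sum is 9.9 kcal/mol and the barrier at ωB97M-V/def2-TZVP 10.1 kcal/mol: 0.2 kcal/mol apart, within the allowance.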